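Notes to self on one addition step and what its barrier means: `C[C:4](C)=[N+:6]([O-])[O-].CC[CH:3]=[O:7]>>CC[C@H:3]([C:4](C)(C)[N+:6](=O)[O-])[O-:7]`

Reading the drawing comes before any energy. C4 carries two methyl groups and is double-bonded to N6. N6 has a positive formal charge and two oxygens, each drawn with a negative charge, giving this molecule one negative charge overall. C3 carries an ethyl group and a hydrogen and is double-bonded to O7, and this molecule is neutral as drawn. On the right, C4-C3 is the new bond, and it is the one bond the drawing makes. C4-N6 drops to a single bond. C3-O7 drops to a single bond. The negative charge as drawn now stands on O7, while N6 gains one double bond to oxygen and keeps one negatively charged oxygen.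

As drawn, from left to right, this step is an addition of a nitronate to an aldehyde, the carbon-carbon step of the Henry reaction.

For this one saddle point, I want to keep several questions apart. How high does it stand? Counted from where? How far does the figure move when the geometries stay and the method changes? What happens when the surroundings change?

The setting, unless another is named: electronic energy, ωB97M-V/def2-TZVP//B3LYP-D3(BJ)/ma-def2-SVP (with p functions on hydrogen), a conductor-like polarizable continuum model of dimethyl sulfoxide, with a barrier measured from the separated molecules; the geometries were optimised in that medium too.

The calculation places the saddle point at a barrier of 3.6 kcal/mol in electronic energy above the separated molecules at ωB97M-V/def2-TZVP//B3LYP-D3(BJ)/ma-def2-SVP (with p functions on hydrogen) in a conductor-like polarizable continuum model of dimethyl sulfoxide.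

The two molecules also meet in a complex, the minimum at the reactant end of the path, and that gives a second place to start the count. From the complex, the climb comes out as a barrier of 8.3 kcal/mol in electronic energy above the complex of the two partners at ωB97M-V/def2-TZVP//B3LYP-D3(BJ)/ma-def2-SVP (with p functions on hydrogen) in a conductor-like polarizable continuum model of dimethyl sulfoxide.

How far apart do the two starting points lie with the method that made the geometries? Counted from the complex of the two partners the barrier in electronic energy at B3LYP-D3(BJ)/ma-def2-SVP (with p functions on hydrogen) in a conductor-like polarizable continuum model of dimethyl sulfoxide is 4.4 kcal/mol higher than counted from the separated molecules. The depth of the complex is no sharp number here: in a double-zeta basis close partners borrow each other's basis functions, and that lowers both the complex and the transition state by a few kcal/mol against the separated molecules.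

Now I hold the structures still and swap only the method. Side by side, the barrier in electronic energy above the separated molecules in a conductor-like polarizable continuum model of dimethyl sulfoxide, always with the saddle point and the minima on both sides as optimised at B3LYP-D3(BJ)/ma-def2-SVP (with p functions on hydrogen), comes to 2.9 kcal/mol at B3LYP-D3(BJ)/ma-def2-SVP (with p functions on hydrogen), 3.1 kcal/mol at B3LYP-D3(BJ)/def2-TZVP, 4.3 kcal/mol at ωB97X-D/def2-TZVP and 3.6 kcal/mol at ωB97M-V/def2-TZVP.

The surroundings come last, with three continuum settings to go through, each starting from the same reference. Going from the gas phase to a conductor-like polarizable continuum model of dimethyl sulfoxide at B3LYP-D3(BJ)/ma-def2-SVP (with p functions on hydrogen), both on the geometries optimised in a conductor-like polarizable continuum model of dimethyl sulfoxide, in electronic energy, raises the barrier, counted from the separated molecules, by 16.7 kcal/mol. For the second setting, going from the gas phase to a conductor-like polarizable continuum model of dichloromethane at B3LYP-D3(BJ)/ma-def2-SVP (with p functions on hydrogen), both on the geometries optimised in a conductor-like polarizable continuum model of dimethyl sulfoxide, in electronic energy, raises the barrier, counted from the separated molecules, by 14.7 kcal/mol. For the third, going from the gas phase to a conductor-like polarizable continuum model of water at B3LYP-D3(BJ)/ma-def2-SVP (with p functions on hydrogen), both on the geometries optimised in a conductor-like polarizable continuum model of dimethyl sulfoxide, in electronic energy, raises the barrier, counted from the separated molecules, by 16.8 kcal/mol.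

That leaves the far end of the path, where O7 carries the charge as drawn.

The step has a reaction energy of 2.0 kcal/mol in electronic energy between the minima at the two ends of the path at ωB97M-V/def2-TZVP//B3LYP-D3(BJ)/ma-def2-SVP (with p functions on hydrogen) in a conductor-like polarizable continuum model of dimethyl sulfoxide.

The path shows a reaction energy of 5.0 kcal/mol in electronic energy between the minima at the two ends of the path at B3LYP-D3(BJ)/ma-def2-SVP (with p functions on hydrogen) in a conductor-like polarizable continuum model of dimethyl sulfoxide.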